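Take the reaction as drawn and look, to begin with, at what sits on the reacting atoms: `COC(=O)[C:8](C#N)=[N+:2]=[N-:6].N#C[CH:1]=[CH2:7]>>COC(=O)[C@:8]1(C#N)[N:2]=[N:6][C@@H:1](C#N)[CH2:7]1`. What does C8 carry? Two groups, a methyl ester group and a cyano group, and no hydrogen, and it is joined by a double bond to N2. What lies beyond N2? The terminal nitrogen N6, and you can read the formal charges on this pair straight off the drawing: plus on N2, minus on N6. Now the other molecule, `[CH2:7]=[CH:1]C#N`. Its carbon-carbon double bond joins C1 and C7. C1 bears one hydrogen and a cyano group, and C7 is a methylene end with two hydrogens and no group at all. So each molecule has a cyano group on a reacting carbon, and the ester group stands on C8 alone.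

As drawn, from left to right, this step is a 1,3-dipolar cycloaddition of a diazo compound to an alkene.

Which atoms meet? Read the labels in the product, `COC(=O)[C@@:8]1(C#N)[CH2:7][C@H:1](C#N)[N:6]=[N:2]1`. You find C8 bound to C7 and N6 bound to C1. Two bonds form, then. C8-C7 forms between the carbon with the two groups and the methylene end, and N6-C1 forms between the terminal nitrogen and the carbon with the cyano group. Does any bond break outright? None does. C8-N2 drops to a single bond, and C7-C1 drops to a single bond. N2-N6 is drawn as a double bond on both sides of the arrow. Walk round the product and you count a ring of five atoms: C8, N2, N6, C1 and C7. The formal charges of the drawn reactant are gone from it.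

What stands where in that ring? C8 still carries its ester and cyano groups and has ring bonds to N2 and C7. C1 still carries its cyano group and its hydrogen and has ring bonds to N6 and C7. C7 is the ring's methylene, between those two carbons. As drawn, C8 and C1 are both stereocentres. And the step's transition state? There the reacting atoms form a ring of five atoms, and the ester's carbonyl group is s-cis to the reacting C8-N2 double bond.

At B3LYP-D3(BJ)/def2-SVP in the gas phase: electronic energies, counted from the complex of the two partners; a bond's progress is the share made of its change in Wiberg bond order between the path's two ends. 23.6 kcal/mol is the barrier, -10.2 kcal/mol the reaction energy. The saddle point has C8-C7 at 2.12 Å (bond order 0.42) and N6-C1 at 2.20 Å (bond order 0.34). The 657 steps of its class, computed alike, have a median of 34% for how far the two forming bonds have come at the saddle point, and eight of ten lie between 27% and 39%; here it is 40% on the mean: this step lies at the upper edge of that span. Cut in two at their median reaction energy, -23.3 kcal/mol, these steps part so: the more downhill half has its saddle points at a median of 32%, the other half at 37%: in this class the bonds have come less far at the saddle points of the more downhill steps; this step is of the less downhill half. Its class beside two others computed alike, in the order of their median reaction energies; each gives that median and the median of how far the bonds have come at the saddle points: a 1,3-dipolar cycloaddition of an azimine to an alkyne, 158 steps: -51.5 kcal/mol, 30%; this step's class, 657 steps: -23.3 kcal/mol, 34%; a Nazarov cyclisation, 34 steps: -2.8 kcal/mol, 45%. B3LYP-D3(BJ)/def2-SVP puts this step's reaction energy too high: on the same geometries ωB97M-V/def2-TZVP gives -18.1 kcal/mol. At ωB97M-V/def2-TZVP the median reaction energy for this step's class would be about -31 kcal/mol in place of -23.3 kcal/mol.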